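What could the forecaster see, and what could it not? It had the two structures, the bonds that change, the level and the medium in front of it, and it had no number from the calculation. So the first thing to establish is what those structures show. The step is `N#Cc1cccc([C:3]2=[CH:8][CH2:7][S:6][CH:9]=[CH:4]2)c1>>N#Cc1cccc(/[C:3]([CH:8]=[CH2:7])=[CH:4]/[CH:9]=[S:6])c1`.

The step drawn here, read from left to right, is a six-electron ring opening of a 2H-thiopyran, in which the bond from sulfur to the saturated ring carbon breaks, to an open-chain thiocarbonyl compound with a cis middle double bond.

The reactant is a six-membered ring of five carbons and one sulfur. C3 carries the aryl ring with its cyano group. C7 is the saturated methylene carbon, joined to S6 on one side and to C8 on the other. One bond breaks, S6-C7. Comparing the drawings, S6-C9, C7-C8 and C3-C4 each rise to a double bond, while C8-C3 and C4-C9 drop to a single bond. The open chain ends in a thiocarbonyl group at one terminus and a vinyl group at the other.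

What would such a step cost? The forecaster reasoned that the thiocarbonyl product would be less stable than the ring compound. It concluded that the step would run uphill over a barrier of some height. The forecaster assumed that an uphill step should have a transition state resembling the product, one that would be late. The forecaster pictured S6-C7 stretched past its normal length at that point, with the new double bonds largely in place.

What has to be known is how long the breaking bond gets. The computed path starts with an S6-C7 distance of 1.84 Å at the reactant end of the path and arrives at an S6-C7 distance of 2.64 Å at the transition state. The forecast of 2.45 Å for S6-C7 is 0.19 Å shorter than the calculated value.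

One distance leaves the other bonds open. They need a second measure: the charges are IAO charges and the bond orders are of Wiberg's kind, in the IAO basis, at B3LYP-D3(BJ)/def2-SVP. The saddle point has S6-C7 with a bond order of 0.28 at the transition state, beside S6-C9 with a bond order of 1.61 and C7-C8 with a bond order of 1.62. Along the carbon backbone there are C3-C4 with a bond order of 1.43, C8-C3 with a bond order of 1.25 and C4-C9 with a bond order of 1.33.

What happens on the two atoms of the breaking bond? The calculation starts them with S6 with a charge of 0.19 e at the reactant end of the path and C7 with a charge of -0.32 e. Next come S6 with a charge of -0.02 e at the transition state and C7 with a charge of -0.21 e.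

How far along is the breaking bond at the saddle point? S6-C7 has made 77% of its change in bond order. Along the path the bonds change in one stage. The blind forecast that the transition state would be late holds: the saddle point is late.

That leaves the energy, and a convention has to come before any value: unless something else is named, barriers are counted from the reactant at its lowest located minimum and given in electronic energy, in the gas phase, at B3LYP-D3(BJ)/def2-TZVP//B3LYP-D3(BJ)/def2-SVP. What separates the two ends of the step? The calculation arrives at a reaction energy of 14.6 kcal/mol in electronic energy between the reactant and the product, each at its lowest located minimum at B3LYP-D3(BJ)/def2-TZVP//B3LYP-D3(BJ)/def2-SVP in the gas phase.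

Does a surrounding medium move the climb? Going from the gas phase to the SMD (solvation model based on density) continuum model of acetonitrile at B3LYP-D3(BJ)/def2-SVP, in electronic energy, moves the barrier, counted from the reactant at its lowest located minimum, by 0.1 kcal/mol: the two values count as about the same. Toluene comes next: going from the gas phase to the SMD (solvation model based on density) continuum model of toluene at B3LYP-D3(BJ)/def2-SVP, in electronic energy, moves the barrier, counted from the reactant at its lowest located minimum, by 0.0 kcal/mol: the two values count as about the same.

How much then hangs on the functional and the basis set? Keeping the structures of the saddle point and of the minima on both sides as B3LYP-D3(BJ)/def2-SVP gave them, the barrier in electronic energy above the reactant at its lowest located minimum in the gas phase is 23.3 kcal/mol at B3LYP-D3(BJ)/def2-SVP, 29.0 kcal/mol at M06-2X/6-311+G(d,p), 29.3 kcal/mol at M06-2X/6-31G(d), 30.2 kcal/mol at M06-2X/def2-TZVP and 23.8 kcal/mol at B3LYP-D3(BJ)/def2-TZVP. The blind forecast of 42.0 kcal/mol for the barrier in electronic energy above the reactant at its lowest located minimum at B3LYP-D3(BJ)/def2-TZVP//B3LYP-D3(BJ)/def2-SVP in the gas phase lies 18.2 kcal/mol over the calculated value.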